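Student: What changes in `C[C:10]([CH3:4])=[CH:6][CH-:9][N+:5]#[C:8]c1ccncc1>>C[C:10](=[CH2:4])/[CH:6]=[CH:9]\[N:5]=[CH:8]\c1ccncc1`, and what should I allow for on the barrier of a next step of this kind?

Tutor: One bond has to form, H4-C8, and one has to break, H4-C4. As drawn, from left to right, this step is a [1,6] shift of hydrogen from a methyl group, cis to the dipole on the far carbon of the vinyl group, to the nitrile carbon of a C-vinyl nitrile ylide, giving a 2-azatriene. Start with the reactant, which is neutral overall: N5 carries the formal plus charge and C9 the formal minus charge. C9 bears one hydrogen and is joined to N5 on one side and to C6 on the other. N5 is triply bonded to C8, and C8 carries a pyridine ring through the ring carbon opposite the ring nitrogen. C6 bears one hydrogen and is double-bonded to C10, and C10 carries two methyl groups, one of them C4, which holds H4. As H4 passes to C8, C4-C10 rises to a double bond, C6-C9 rises to a double bond and C10-C6 drops to a single bond. The product has a terminal methylene at C4, and C8, doubly bonded to N5, bears H4 beside the pyridine ring; both formal charges are gone. The geometries come from B3LYP-D3(BJ)/def2-SVP; the barriers, electronic energies in the gas phase, count from the reactant at its lowest located minimum. At M06-2X/def2-TZVP this step's barrier is 16.8 kcal/mol, at ωB97M-V/def2-TZVP 15.2 kcal/mol: a move by -1.6 kcal/mol. The moves of 166 steps computed alike in its class have the median -1.0 kcal/mol; the middle eight tenths reach from -1.5 kcal/mol to -0.7 kcal/mol: this step lies under the lower end of that span. The barrier at ωB97M-V/def2-TZVP of a next step computed alike is estimated by its barrier at M06-2X/def2-TZVP with the class's median added, give or take 0.5 kcal/mol: eight of ten or more of the counted steps lay inside. The bare distance between this step's two barriers is 1.6 kcal/mol; the sum with the median is 15.8 kcal/mol, 0.6 kcal/mol the distance left: outside the allowance. The 166 steps counted include this step.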